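In `C=CC[N+:5](=[CH2:9])[O-:1].COC(OC)[CH:4]=[CH2:8]>>C=CC[N:5]1[CH2:9][C@H:4](C(OC)OC)[CH2:8][O:1]1`, two bonds have to be made: C9-C4 and O1-C8. As drawn, from left to right, this step is a 1,3-dipolar cycloaddition of a nitrone to an alkene. On the left, C9 is the methylene end of the double bond to the positively charged N5, and O1 is the negatively charged oxygen on that same nitrogen. C8 is the terminal carbon of the alkene, and C4 carries the dimethoxymethyl group. C9-N5 drops to a single bond, and C4-C8 drops to a single bond. As drawn, O1 remains attached to N5 on both sides, and N5 keeps its allyl group. Both formal charges are gone in the product, a five-membered ring in which N5, C9, C4, C8 and O1 are linked in that order.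

The saddle point between the two sides has the reacting atoms in a ring of five atoms, and with the dimethoxymethyl group as the reference group it is exo. It was optimised at B3LYP-D3(BJ)/def2-SVP in the gas phase, as were the minima on both sides; every other level here is a single point on those geometries. How high is the barrier at the level of the geometry? What does each other level give for the barrier, and what for the whole step? How far does each barrier lie from the value at the level of the geometry?

Throughout, unless something else is named, an energy here is an electronic energy at B3LYP-D3(BJ)/def2-SVP in the gas phase and a barrier is counted from the separated molecules. The calculation gives a 5.5 kcal/mol barrier at B3LYP-D3(BJ)/def2-SVP in the gas phase, in electronic energy, above the separated molecules. Keeping the functional of the geometry and changing the basis set, single points on the same geometries yield a 5.1 kcal/mol barrier at B3LYP-D3(BJ)/6-31G(d)//B3LYP-D3(BJ)/def2-SVP in the gas phase, in electronic energy, above the separated molecules. In that basis set, a second functional yields a 6.4 kcal/mol barrier at M06-2X/6-31G(d)//B3LYP-D3(BJ)/def2-SVP in the gas phase, in electronic energy, above the separated molecules. Back in the basis set of the geometry, a third functional yields a 7.7 kcal/mol barrier at ωB97X-D/def2-SVP//B3LYP-D3(BJ)/def2-SVP in the gas phase, in electronic energy, above the separated molecules.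

Now the whole step, from the two molecules on the left to the ring on the right. The level of the geometry returns a reaction energy of -34.9 kcal/mol at B3LYP-D3(BJ)/def2-SVP in the gas phase, in electronic energy, between the separate, relaxed molecules of the two sides. The change of basis set brings a reaction energy of -36.8 kcal/mol at B3LYP-D3(BJ)/6-31G(d)//B3LYP-D3(BJ)/def2-SVP in the gas phase, in electronic energy, between the separate, relaxed molecules of the two sides. The second functional brings a reaction energy of -45.4 kcal/mol at M06-2X/6-31G(d)//B3LYP-D3(BJ)/def2-SVP in the gas phase, in electronic energy, between the separate, relaxed molecules of the two sides. The third functional brings a reaction energy of -42.2 kcal/mol at ωB97X-D/def2-SVP//B3LYP-D3(BJ)/def2-SVP in the gas phase, in electronic energy, between the separate, relaxed molecules of the two sides.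

What remains is the distance of each barrier from the value at the level of the geometry, in the order just taken. For the change of basis set, with B3LYP-D3(BJ)/def2-SVP as the reference, B3LYP-D3(BJ)/6-31G(d)//B3LYP-D3(BJ)/def2-SVP moves the barrier, counted from the separated molecules, by no more than 0.4 kcal/mol, in electronic energy in the gas phase: the two values count as about the same. For the second functional, with B3LYP-D3(BJ)/def2-SVP as the reference, M06-2X/6-31G(d)//B3LYP-D3(BJ)/def2-SVP moves the barrier, counted from the separated molecules, by no more than 0.9 kcal/mol, in electronic energy in the gas phase: the two values count as about the same. For the third functional, with B3LYP-D3(BJ)/def2-SVP as the reference, ωB97X-D/def2-SVP//B3LYP-D3(BJ)/def2-SVP gives a barrier, counted from the separated molecules, that is 2.2 kcal/mol higher, in electronic energy in the gas phase. Outside that comparison, for steps of this kind the more reliable ωB97M-V/def2-TZVP puts the reaction energy about 3 kcal/mol higher than ωB97X-D/def2-SVP does, which would make it about -39 kcal/mol for this step. ωB97M-V/def2-TZVP also gives this step a barrier of 10.7 kcal/mol.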